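`CCC(=O)c1ccc(/[C:1]([N:9]=[N+:2]=[N-:4])=[N:6]\C)cc1`

One bond has to be made in this step, N6-N4, and none is lost outright. In the same step, C1-N9 gains double-bond character and N6-C1 drops to a single bond. N2-N4, the outer link of the azide chain, ends up as a bond of the new ring. With labels on the reacting atoms, the reaction is `CCC(=O)c1ccc(/[C:1]([N:9]=[N+:2]=[N-:4])=[N:6]\C)cc1>>CCC(=O)c1ccc(-[c:1]2[n:9][n:2][n:4][n:6]2C)cc1`.

The reactant, `CCC(=O)c1ccc(/[C:1]([N:9]=[N+:2]=[N-:4])=[N:6]\C)cc1`, is a single molecule built around C1. This carbon holds three things: a benzene ring, the azide chain through N9, and a double bond to N6, which bears a methyl group. Along the azide chain, N9 is joined to C1, N2 stands in the middle with a formal positive charge, and N4 stands at the end with a formal negative charge. N6 and N4 are thus the two ends of an open chain of five atoms that runs through C1, N9 and N2, so joining them closes a ring. On the benzene ring, in the para position to C1, stands a propanoyl group, an ethyl ketone whose carbonyl carbon is bonded directly to the ring. None of its bonds changes.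

The product, `CCC(=O)c1ccc(-[c:1]2[n:9][n:2][n:4][n:6]2C)cc1`, is an isomer of the reactant: no fragment leaves and none comes in. It contains a five-membered ring of one carbon and four nitrogens, a tetrazole, and as drawn it carries no formal charges. C1 is the ring carbon and keeps the benzene ring. N6, its neighbour in the ring, keeps the methyl group. N9, N2 and N4 carry no substituent. The propanoyl group stays in the para position, now across the benzene ring from the tetrazole.

For this reaction's class there is a card, counted over 32 reactions that we computed ourselves; as drawn, each is an azide-tetrazole ring closure, and each has a path that joins its two ends; all of them start from an N-methylbenzimidoyl azide with a group in the para position. Energies are electronic energies at ωB97M-V/def2-TZVP//B3LYP-D3(BJ)/def2-SVP in the gas phase; a barrier counts from the minimum at the reactant end of the path. From 13.7 kcal/mol to 13.9 kcal/mol run the middle eight tenths of the card's barriers; the median of all is 13.8 kcal/mol. How far such an estimate carries, the members show: left out in turn and given the median of the others, they are missed by 0.1 kcal/mol on the mean; for 100% of them the estimate lies within two kcal/mol. This reaction's own estimate, made without it, is 13.8 kcal/mol. Computed for this reaction itself, the barrier is 13.8 kcal/mol. Against the card's middle eight tenths this barrier lies at the span's lower edge. The estimate came out exactly right, to the tenth; the card's mean error is 0.1 kcal/mol. At the saddle point, N6-N4 measures 2.19 Å to 2.20 Å in eight of ten of the card's reactions, 2.20 Å by the card's estimate and 2.20 Å in the calculation. By how far its bonds have changed, this is an early transition state.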